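What bonds have to be made and broken, and between which atoms, to take this molecule to its product: `Fc1c(F)c(F)c([C@H:2]2[CH:5]=[CH:7][O:8]2)c(F)c1F>>Fc1c(F)c(F)c(/[CH:2]=[CH:5]/[CH:7]=[O:8])c(F)c1F`?

As drawn, from left to right, this step is a four-electron ring opening of a 2H-oxete.

Start with O8-C2: this single bond breaks, and it is the one link between atoms that is lost outright. O8-C7 is a single bond in the reactant and rises to a double bond. C5-C2 is also a single bond in the reactant, and it rises to a double bond as well. C7-C5 is the double bond of the reactant and drops to a single bond. No new bond joins atoms that stood apart in the reactant, and C2, C5, C7 and O8 stay linked as a chain in that order.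

Now look at what these atoms carry. The reactant is a four-membered ring of three carbons and one oxygen. C2 is its saturated carbon, and it is a stereocentre as drawn: it bears one hydrogen and a pentafluorophenyl group, a six-membered carbon ring with fluorine on each of its five remaining positions. That group has no bond among the changes and is drawn the same on both sides of the arrow. C5 and C7 each bear one hydrogen, and O8 bears nothing beyond its two ring bonds.

The product is an open chain, an unsaturated aldehyde. C7 is now the carbonyl carbon of the aldehyde group, with O8 as its oxygen, and the C5-C2 double bond, drawn trans, links that group to C2, an alkene carbon bearing its hydrogen and the pentafluorophenyl group.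

Counted from the reactant at its lowest located minimum; in this class one molecule passes through the saddle point; all at B3LYP-D3(BJ)/def2-SVP in the gas phase, the geometries and harmonic frequencies too.

The energy that vibrations keep at absolute zero, the zero-point energy, differs between starting point and saddle point: that difference is added.

The barrier goes from 18.6 kcal/mol in electronic energy to 17.3 kcal/mol with zero-point energy: by -1.3 kcal/mol.

Over 212 counted reactions of the class: a median of -1.8 kcal/mol, -2.0 kcal/mol to -1.3 kcal/mol for four in five.

What to try on a further reaction of the class: take off 1.8 kcal/mol, allow a margin of 0.5 kcal/mol; at least four cases in five stayed inside that.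

18.6 kcal/mol less 1.8 kcal/mol leaves 16.8 kcal/mol; computed: 17.3 kcal/mol; the gap, 0.5 kcal/mol, lies inside the margin.

How often such an estimate holds was counted on some computed cases of the class; for further cases it may hold less often.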